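Bonds first. In `COC(=O)[C:7](=[CH2:9])[CH2:2][N+:1](C)(C)[O-:8]>>COC(=O)[C:7]([CH2:9][O:8][N:1](C)C)=[CH2:2]`, C9-O8 has to form and C2-N1 has to break. I read the chain off the left side. O8 sits on N1. N1 carries two methyl groups and C2, C2 is joined to C7, and C7 carries the ester group and the double bond to the methylene end C9. N1 bears a formal plus charge and O8 a formal minus charge. On the right side both charges are gone, and nitrogen and oxygen are still joined. The double bond has moved as well: C9-C7 drops to a single bond and C7-C2 rises to a double bond. The ester group stays on C7.

As drawn, from left to right, this step is a [2,3]-Meisenheimer rearrangement of an allylic amine oxide.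

That settles the atoms. Now the energy. I have one saddle point and the minima on both sides, all optimised at B3LYP-D3(BJ)/def2-SVP in gas phase. Every other level here is a single point on those geometries. I ask two things. How high is the saddle point above the reactant? And how far does that number differ from level to level?

What follows is electronic energy at B3LYP-D3(BJ)/def2-SVP in the gas phase, with each barrier counted from the reactant at its lowest located minimum, wherever nothing else is named. I start at the geometry's own level, where the calculation gives a barrier of 9.6 kcal/mol at B3LYP-D3(BJ)/def2-SVP in the gas phase, in electronic energy, above the reactant at its lowest located minimum. For the step as a whole I note a reaction energy of -13.7 kcal/mol at B3LYP-D3(BJ)/def2-SVP in the gas phase, in electronic energy, between the reactant and the product, each at its lowest located minimum. That pair is my reference.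

I go through the names in order, one change at a time. I begin with the name closest to the reference: same basis set, suffix gone. Here I get a barrier of 9.8 kcal/mol at B3LYP/def2-SVP//B3LYP-D3(BJ)/def2-SVP in the gas phase, in electronic energy, above the reactant at its lowest located minimum. The whole step comes to a reaction energy of -16.0 kcal/mol at B3LYP/def2-SVP//B3LYP-D3(BJ)/def2-SVP in the gas phase, in electronic energy, between the reactant and the product, each at its lowest located minimum. With B3LYP-D3(BJ)/def2-SVP as the reference, B3LYP/def2-SVP//B3LYP-D3(BJ)/def2-SVP moves the barrier, counted from the reactant at its lowest located minimum, by no more than 0.2 kcal/mol, in electronic energy in the gas phase: the two values count as about the same.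

Next, a change of basis set alone. This level yields a barrier of 10.2 kcal/mol at B3LYP-D3(BJ)/6-31G(d)//B3LYP-D3(BJ)/def2-SVP in the gas phase, in electronic energy, above the reactant at its lowest located minimum. Across the step I write down a reaction energy of -12.8 kcal/mol at B3LYP-D3(BJ)/6-31G(d)//B3LYP-D3(BJ)/def2-SVP in the gas phase, in electronic energy, between the reactant and the product, each at its lowest located minimum. With B3LYP-D3(BJ)/def2-SVP as the reference, B3LYP-D3(BJ)/6-31G(d)//B3LYP-D3(BJ)/def2-SVP moves the barrier, counted from the reactant at its lowest located minimum, by no more than 0.6 kcal/mol, in electronic energy in the gas phase: the two values count as about the same.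

Now I go back to the reference basis set and change the functional. The saddle point now stands at a barrier of 13.1 kcal/mol at ωB97X-D/def2-SVP//B3LYP-D3(BJ)/def2-SVP in the gas phase, in electronic energy, above the reactant at its lowest located minimum. For reactant to product I note a reaction energy of -14.5 kcal/mol at ωB97X-D/def2-SVP//B3LYP-D3(BJ)/def2-SVP in the gas phase, in electronic energy, between the reactant and the product, each at its lowest located minimum. With B3LYP-D3(BJ)/def2-SVP as the reference, ωB97X-D/def2-SVP//B3LYP-D3(BJ)/def2-SVP gives a barrier, counted from the reactant at its lowest located minimum, that is 3.5 kcal/mol higher, in electronic energy in the gas phase.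

One name remains, and it changes functional and basis set at once. The calculation has a barrier of 18.3 kcal/mol at M06-2X/def2-TZVP//B3LYP-D3(BJ)/def2-SVP in the gas phase, in electronic energy, above the reactant at its lowest located minimum. The step as a whole stands at a reaction energy of -9.8 kcal/mol at M06-2X/def2-TZVP//B3LYP-D3(BJ)/def2-SVP in the gas phase, in electronic energy, between the reactant and the product, each at its lowest located minimum. With B3LYP-D3(BJ)/def2-SVP as the reference, M06-2X/def2-TZVP//B3LYP-D3(BJ)/def2-SVP gives a barrier, counted from the reactant at its lowest located minimum, that is 8.7 kcal/mol higher, in electronic energy in the gas phase.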